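Which groups sit at the reacting atoms in `CC(=O)c1cc[c:4]([S@@+:7]([CH2-:1])[CH2:2][CH3:3])cc1>>CC(=O)c1cc[c:4]([S:7][CH3:1])cc1.[CH2:2]=[CH2:3]`? On the left, S7 bears a formal positive charge and three carbons: the ring carbon C4, the methylene carbon C1 with a formal negative charge, and C2 of an ethyl group whose methyl end, C3, holds H3. The benzene ring carries an acetyl group para to S7.

As drawn, from left to right, this step is an alpha',beta elimination of a free sulfonium ylide over five centres, the ylide carbon taking the beta hydrogen, giving an alkene and a sulfide.

What stands on each side? The left side is one molecule, the ylide `[CH2-:1][S@@+:7]([CH2:2][CH3:3])[c:4]1ccc(C(C)=O)cc1`, with both formal charges inside it and none overall. S7 is drawn there with a defined configuration. The right side holds two neutral molecules. One is the sulfide `[CH3:1][S:7][c:4]1ccc(C(C)=O)cc1`, in which S7 carries C4 and a methyl group made of C1 and its hydrogens, H3 among them. The other is ethene, `[CH2:2]=[CH2:3]`, made of C2 and C3. Neither S7 nor C1 bears a formal charge on the right.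

Which bonds are new and which are gone? H3 passes from C3 to C1: H3-C1 forms and H3-C3 breaks. C2-S7 breaks as well, and C3-C2 rises to a double bond. C1 carries two hydrogens on the left and three on the right; C3 carries three on the left and two on the right.

Both levels are run on one set of geometries, from B3LYP-D3(BJ)/def2-SVP; each reaction energy is taken between the separate, relaxed molecules of the two sides; the energies are electronic, in the gas phase.

From B3LYP-D3(BJ)/def2-SVP to B3LYP-D3(BJ)/def2-TZVP this step's reaction energy goes from -31.0 kcal/mol to -28.6 kcal/mol: the reaction energy shifts by +2.4 kcal/mol.

In this class, with 62 steps counted, the same change of level shifts the reaction energy by +1.6 kcal/mol in the median, by +0.6 kcal/mol to +2.6 kcal/mol in eight of ten; this step is not among those counted; it lies inside that span.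

Given a further step of the class, the class's rule gives that step's reaction energy at B3LYP-D3(BJ)/def2-TZVP as the one at B3LYP-D3(BJ)/def2-SVP plus 1.6 kcal/mol, allowing 1.0 kcal/mol, as far as that span reaches from the median; such a margin covers the move from one level to the other and says nothing of the error left at the second; a margin of more than half the median (1.0 kcal/mol on 1.6 kcal/mol) leaves the sign of the shift settled in eight cases of ten and its size open between +0.6 kcal/mol and +2.6 kcal/mol: what carries over is which way, not how far.

This step by the rule: -31.0 kcal/mol plus 1.6 kcal/mol comes to -29.4 kcal/mol; the value computed at B3LYP-D3(BJ)/def2-TZVP is -28.6 kcal/mol, 0.8 kcal/mol away, inside the margin; the rule aside, 2.4 kcal/mol separates the value at B3LYP-D3(BJ)/def2-SVP from the value at B3LYP-D3(BJ)/def2-TZVP.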